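`CC(C)(C)OC(=O)C[S:4][O:7][CH2:8][C:9]#[CH:6]`

The ring of reacting atoms at the saddle point has five members: S4, O7, C8, C9 and C6. The reaction built around that ring is drawn as `CC(C)(C)OC(=O)C[S:4][O:7][CH2:8][C:9]#[CH:6]>>CC(C)(C)OC(=O)C[S@@:4]([CH:6]=[C:9]=[CH2:8])=[O:7]`.

The step drawn here, read from left to right, is a [2,3]-sigmatropic rearrangement of a propargylic sulfenate to an allenyl sulfoxide.

What is the starting molecule? It is an open chain with a sulfur atom that carries two single bonds. S4 is bonded to O7 and to a methylene carbon, and that methylene carbon is attached to the carbonyl carbon of a tert-butyl ester. O7 carries the propargylic group: C8 is a methylene carbon, C9 bears no hydrogen, and C6 is the terminal carbon with one hydrogen. C9 and C6 are joined by a triple bond.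

What sits at the reacting atoms besides these bonds? The three carbons of the propargylic group bear hydrogen alone, two on C8 and one on C6. The one group outside the five reacting atoms is the ester arm on S4, and it is drawn unchanged on both sides of the arrow.

Which bonds are made and lost outright? One bond forms and one breaks. The five atoms are linked in the reactant as a chain, S4, O7, C8, C9, C6, so the new bond joins its two ends: C6-S4 forms. C8-O7 breaks, which detaches the oxygen from the propargylic methylene carbon.

What is new in the product? C6-C9 drops to a double bond and C9-C8 rises to a double bond, giving the allenyl group, with C8 as its terminal methylene carbon. O7-S4 rises to a double bond. S4 now bears O7, C6 and the methylene carbon of the ester arm, and it is drawn with a defined configuration.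

Counted from the reactant at its lowest located minimum; in this class one molecule passes through the saddle point; all at B3LYP-D3(BJ)/def2-SVP in the gas phase, the geometries and harmonic frequencies too. Added here is the change in zero-point energy, the energy that a molecule's vibrations keep even at absolute zero. In electronic energy 22.9 kcal/mol, with zero-point energy 21.2 kcal/mol: this reaction's correction comes to -1.7 kcal/mol. In the 66 reactions counted for this class the median correction is -1.5 kcal/mol, four in five from -1.8 kcal/mol to -1.3 kcal/mol. A margin of 0.3 kcal/mol around the electronic barrier less 1.5 kcal/mol took in at least four in five of these reactions: keep it for a further reaction. What the median correction gives here, 21.4 kcal/mol, misses the computed 21.2 kcal/mol by 0.2 kcal/mol: inside the margin.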